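`[C:3](NO)(=O)[C@H:2]1[C@H:6]([CH2:1][CH2:8][CH2:4][CH2:7]1)[N:5](S(=O)(c1ccc(OC)cc1)=O)Cc1ccccc1`

The saturated carbon ring C6-C1-C8-C4-C7-C2 is the part I watch. I draw the whole molecule: `[C:3](NO)(=O)[C@H:2]1[C@H:6]([CH2:1][CH2:8][CH2:4][CH2:7]1)[N:5](S(=O)(c1ccc(OC)cc1)=O)Cc1ccccc1`. No bond forms or breaks: this is a cyclohexane ring passing out of its chair. I look at what hangs on the ring. C6 carries N5, a sulfonamide nitrogen. N5 also bears a benzyl group and a sulfonyl group on a methoxy-substituted benzene ring. C2 carries C3, the carbonyl carbon of a hydroxamic acid. C6 and C2 are bonded neighbours. C1, C8, C4 and C7 are bare methylene carbons. The energies and structures are those of a neural network potential named OrbMol v2. The drawing fixes the handedness at C6 and C2, yet it leaves the ring's shape open. Which chair does the ring start from? Where do N5 and C3 sit in it? Is that chair the lower of the ring's chairs? What shape does the ring reach? How high is the barrier, and where does the final form lie? I take these in turn. The chair is the one in which N5 on C6 is equatorial and C3 on C2 is axial. A chair with an axial group need not be the lower of the ring's two chairs. A chair stands at the start and a boat-like form at the end. The ring's puckering amplitude moves from 0.57 Å through 0.56 Å at the top of the barrier to 0.75 Å. The potential was trained to match ωB97M-V in def2-TZVPD. Now I turn to the energies. Barriers start from the starting form, as gas-phase electronic energy. On the way up I read a barrier of 11.7 kcal/mol. The path started from one starting conformer. Counted from the start, the final form is 5.9 kcal/mol higher. The boat-like form keeps a return barrier of 5.8 kcal/mol. This is the first leg of a ring inversion; the way on to the other chair was not computed.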